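What is the barrier of the step below, and how does that number change with its starting point and its level of theory?

In `CC(=O)O[C:4]([CH:1]=[CH2:3])=[CH2:2].FC[CH:5]=[O:6]>>CC(=O)O[C:4]1=[CH:1][CH2:3][O:6][C@@H:5](CF)[CH2:2]1` the ester oxygen sits on C4, and the fluoromethyl group sits on C5, the aldehyde carbon bonded to O6. C4 is joined to C2 and C1, and C1 is joined to C3, so these four carbons make up the diene. As drawn, from left to right, this step is a hetero-Diels-Alder reaction of a diene with a heterodienophile. As drawn, C2-C5 and C3-O6 form and a ring of six atoms closes. In the same step C4-C1 rises to a double bond, C2-C4 drops to a single bond, C1-C3 drops to a single bond and C5-O6 drops to a single bond. The transition state is the exo one.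

The forecaster reasoned that the ester oxygen on C4 would push electron density onto C2. It reasoned that the fluoromethyl group would make C5 more electron-poor. The forecaster thought that both effects would lower the barrier against a diene and an aldehyde without these groups. The forecaster reasoned that two pi bonds would give way to two sigma bonds and that one carbon-carbon pi bond would remain. It expected a strongly exothermic step, and it thought lost conjugation between diene and ester oxygen would offset part of the release, a mistaken premise, since that oxygen is still conjugated in the product, with the C4-C1 double bond.

For the numbers that now enter, the level is ωB97M-V/def2-TZVP//B3LYP-D3(BJ)/def2-SVP in the gas phase, the energies are given in electronic energy and a barrier is counted from the separated molecules, unless something else is named. The calculation gives a 21.5 kcal/mol barrier at ωB97M-V/def2-TZVP//B3LYP-D3(BJ)/def2-SVP in the gas phase, in electronic energy, above the separated molecules. The blind forecast of 22.0 kcal/mol for the barrier in electronic energy above the separated molecules at ωB97M-V/def2-TZVP//B3LYP-D3(BJ)/def2-SVP in the gas phase lies 0.5 kcal/mol over the calculated value and counts as a hit.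

A second starting point is the complex of the two partners, the minimum at the reactant end of the path. The same saddle point also stands at a 26.2 kcal/mol barrier at ωB97M-V/def2-TZVP//B3LYP-D3(BJ)/def2-SVP in the gas phase, in electronic energy, above the complex of the two partners. For the gap between the two zeros, counted from the complex of the two partners the barrier in electronic energy at B3LYP-D3(BJ)/def2-SVP in the gas phase is 6.6 kcal/mol higher than counted from the separated molecules. One caution: in a basis of this size each partner borrows the other's basis functions once the two are close, which lowers the complex and the transition state by a few kcal/mol against the separated molecules (basis-set superposition).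

The level of theory is the next thing to vary. Across the levels on hand, keeping the structures of the saddle point and of the minima on both sides as B3LYP-D3(BJ)/def2-SVP gave them, the barrier in electronic energy above the separated molecules in the gas phase is 16.5 kcal/mol at B3LYP-D3(BJ)/def2-SVP, 21.8 kcal/mol at M06-2X/def2-TZVP, 16.7 kcal/mol at PBE0-D3(BJ)/def2-TZVP, 20.0 kcal/mol at ωB97X-D/def2-SVP and 21.5 kcal/mol at ωB97M-V/def2-TZVP. Three shifts can be read from these values. First, from B3LYP-D3(BJ)/def2-SVP to PBE0-D3(BJ)/def2-TZVP//B3LYP-D3(BJ)/def2-SVP the barrier, counted from the separated molecules, moves by 0.2 kcal/mol: the two values count as about the same; both barriers are in electronic energy in the gas phase. Second, from B3LYP-D3(BJ)/def2-SVP to ωB97X-D/def2-SVP//B3LYP-D3(BJ)/def2-SVP the barrier, counted from the separated molecules, rises by 3.5 kcal/mol; both barriers are in electronic energy in the gas phase. Third, from B3LYP-D3(BJ)/def2-SVP to M06-2X/def2-TZVP//B3LYP-D3(BJ)/def2-SVP the barrier, counted from the separated molecules, rises by 5.3 kcal/mol; both barriers are in electronic energy in the gas phase.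

What remains is where the step leads. The path has a reaction energy of -24.6 kcal/mol at B3LYP-D3(BJ)/def2-SVP in the gas phase, in electronic energy, between the minima at the two ends of the path. It also has a reaction energy of -27.3 kcal/mol at ωB97M-V/def2-TZVP//B3LYP-D3(BJ)/def2-SVP in the gas phase, in electronic energy, between the minima at the two ends of the path. The step has a reaction energy of -31.9 kcal/mol at ωB97M-V/def2-TZVP//B3LYP-D3(BJ)/def2-SVP in the gas phase, in electronic energy, between the separate, relaxed molecules of the two sides. The blind forecast of -30.0 kcal/mol for the reaction energy in electronic energy between the separate, relaxed molecules of the two sides at ωB97M-V/def2-TZVP//B3LYP-D3(BJ)/def2-SVP in the gas phase lies 1.9 kcal/mol over the calculated value and counts as a hit.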